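The bonds to be made and broken come straight off the labelled reaction `CO[C:6]1=[CH:2][C:5](=O)[C@@H:4]1OC(C)(C)C>>CO/[C:6]([CH:2]=[C:5]=O)=[CH:4]/OC(C)(C)C`. C5-C4 breaks. C5-C2 rises to a double bond. C6-C4 rises to a double bond. C2-C6 drops to a single bond. That is the whole bookkeeping, and it takes a pencil and nothing else. No bond to a substituent is touched.

Take the starting material, `CO[C:6]1=[CH:2][C:5](=O)[C@@H:4]1OC(C)(C)C`: a cyclobutenone, a four-membered carbon ring with a ketone at C5. C6 carries a methoxy group and is joined by the ring double bond to C2, which carries one hydrogen. C4 is the saturated ring carbon: it holds one hydrogen and a tert-butoxy group, it is the one stereocentre as drawn, and it stands between C5 and C6. The bond that goes, C5-C4, is therefore the one between the ketone carbon and that stereocentre. Of the four ring bonds, C5-C4 is lost and the other three stay as connections, with the double bonds redrawn. With C5-C4 broken the ring is open, and the chain runs C4, C6, C2, C5 and on to the ketone oxygen.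

The product, `CO/[C:6]([CH:2]=[C:5]=O)=[CH:4]/OC(C)(C)C`, has no ring at all. C5 now carries double bonds to C2 and to its oxygen: that end of the chain is a ketene. The other end is an alkene, C6-C4, with the methoxy group on C6 and the tert-butoxy group on C4, and as drawn these two groups stand trans across it. C4 is a stereocentre no longer. Both structures hold the same atoms, so this is an isomerisation: one molecule in, one molecule out, nothing added and nothing lost. What I want to know about this ring opening is how high the saddle point between the two structures lies.

No structure was relaxed in a solvent: each number there rests on single points at the gas-phase geometries and is set against the gas phase; energies are electronic, at B3LYP-D3(BJ)/def2-SVP, the barrier counted from the minimum at the reactant end of the path; 0.5 kcal/mol or less counts as about the same. For this ring opening the calculation finds a barrier of 30.3 kcal/mol in the gas phase. For acetonitrile, the conductor-like model raises the barrier by 2.4 kcal/mol; SMD raises it by 2.8 kcal/mol. For toluene, the conductor-like model raises the barrier by 1.3 kcal/mol; SMD raises it by 1.8 kcal/mol. Of the two solvents in the conductor-like model, acetonitrile gives the higher barrier, by 1.1 kcal/mol. By charge is meant the IAO charge. The labelled atoms are C6, C2, C5 and C4, the ring carbons of the drawn reactant; at them C5-C4 breaks, C5-C2 and C6-C4 rise to double bonds, and C2-C6 drops to a single bond. At the transition state the labelled atoms bear 0.16 e more charge, signs aside, than at the reactant end of the path. Take 100 steps computed alike whose labelled atoms bear over 0.10 e more charge, signs aside, at the transition state: acetonitrile in the conductor-like model lowers the barrier in 71 of them, leaves it about the same in 20 and raises it in 9; this step is among the 9 with the higher barrier; in SMD acetonitrile raises this step's barrier.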